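`FC(F)(F)[C@@H:7]([CH:4]=[CH2:2])[CH2:1][C:6](F)=[CH2:9]`

Notes on one saddle point, for later use. At the saddle point six atoms make the ring in which the bonds change, C2, C4, C7, C1, C6 and C9, and they lie as a chair. The step as drawn: `FC(F)(F)[C@@H:7]([CH:4]=[CH2:2])[CH2:1][C:6](F)=[CH2:9]>>FC(F)(F)/[CH:7]=[CH:4]/[CH2:2][CH2:9][C:6](F)=[CH2:1]`.

Read the left side. C7 carries the trifluoromethyl group and a hydrogen, and it is bonded to both C4 and C1. C4 is double-bonded to the methylene end C2. C1 is a methylene that links C7 to C6, and C6 carries the fluorine and is double-bonded to the methylene end C9. Now the right side: C2 and C9 are joined, C7 and C1 are apart. So C2-C9 forms and C7-C1 breaks. C4-C7 rises to a double bond, C1-C6 rises to a double bond, C2-C4 drops to a single bond and C6-C9 drops to a single bond.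

As drawn, from left to right, this step is a Cope rearrangement.

The saddle point and the minima on both sides were optimised at B3LYP-D3(BJ)/def2-SVP in the gas phase; every other level here is a single point on those structures. How high is the saddle point at each level? What separates the two ends of the path? How far do the dispersion term and the change of basis set move the barrier?

Unless something else is named, barriers are counted from the reactant at its lowest located minimum and given in electronic energy, in the gas phase, at B3LYP-D3(BJ)/def2-SVP. Where the structures were optimised, the calculation has a barrier of 32.9 kcal/mol at B3LYP-D3(BJ)/def2-SVP in the gas phase, in electronic energy, above the reactant at its lowest located minimum. The single point on the same basis set shows a barrier of 35.0 kcal/mol at B3LYP/def2-SVP//B3LYP-D3(BJ)/def2-SVP in the gas phase, in electronic energy, above the reactant at its lowest located minimum. The single point on the other basis set comes to a barrier of 32.4 kcal/mol at B3LYP-D3(BJ)/def2-TZVP//B3LYP-D3(BJ)/def2-SVP in the gas phase, in electronic energy, above the reactant at its lowest located minimum.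

Now the two ends of the path. Where the structures were optimised, the calculation has a 0.3 kcal/mol reaction energy at B3LYP-D3(BJ)/def2-SVP in the gas phase, in electronic energy, between the reactant and the product, each at its lowest located minimum. The single point on the same basis set shows a -0.9 kcal/mol reaction energy at B3LYP/def2-SVP//B3LYP-D3(BJ)/def2-SVP in the gas phase, in electronic energy, between the reactant and the product, each at its lowest located minimum. The single point on the other basis set comes to a -0.8 kcal/mol reaction energy at B3LYP-D3(BJ)/def2-TZVP//B3LYP-D3(BJ)/def2-SVP in the gas phase, in electronic energy, between the reactant and the product, each at its lowest located minimum.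

Then the shifts, in the same order. What is the dispersion term worth at this saddle point? At B3LYP-D3(BJ)/def2-SVP, in electronic energy, the D3(BJ) dispersion term lowers the barrier, counted from the reactant at its lowest located minimum, by 2.1 kcal/mol. And the change of basis set? In electronic energy in the gas phase, the change from B3LYP-D3(BJ)/def2-SVP to B3LYP-D3(BJ)/def2-TZVP//B3LYP-D3(BJ)/def2-SVP moves the barrier, counted from the reactant at its lowest located minimum, by 0.5 kcal/mol: the two values count as about the same.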